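`CC[S+:2]([CH2:6][CH3:8])[CH-:1]c1cccc([N+](=O)[O-])c1`

How much can one group on C1 change a step in which a hydrogen has to arrive at that very carbon? Start with the drawing of the first case, labels on the reacting atoms: `CC[S+:2]([CH2:6][CH3:8])[CH-:1]c1cccc([N+](=O)[O-])c1>>[CH2:8]=[CH2:6].CC[S:2][CH2:1]c1cccc([N+](=O)[O-])c1`. The second case is this: `CC[S+:2]([CH2:6][CH3:8])[CH-:1]CC(C)C>>[CH2:8]=[CH2:6].CC[S:2][CH2:1]CC(C)C`.

What do you see? C1 carries a negative formal charge and is bonded to the positive sulfur S2. S2 also holds two ethyl groups, and in the labelled one C6 is bonded to sulfur, C8 stands at the end, and H8 is bonded to C8. Now follow the atoms. H8-C1 forms, H8-C8 breaks, C6-S2 breaks; ethene departs and a neutral sulfide remains.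

What differs between the two cases? One group: 3-nitrophenyl on C1 in the first, isobutyl on C1 in the second. So the change sits directly on an atom that gains a bond. Two questions are open. What happens to the barrier? And what happens at the transition state, bond by bond?

Energies first. The setting, unless another is named: electronic energy, ωB97M-V/def2-TZVP//B3LYP-D3(BJ)/def2-SVP, the gas phase, with a barrier measured from the reactant at its lowest located minimum. For this pair, in the calculation, from the isobutyl member to the 3-nitrophenyl member the barrier in electronic energy above the reactant at its lowest located minimum at ωB97M-V/def2-TZVP//B3LYP-D3(BJ)/def2-SVP in the gas phase goes up by 3.4 kcal/mol, from 20.3 kcal/mol to 23.7 kcal/mol.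

Turn to the transition states. The bond orders are of Wiberg's kind, in the IAO basis, at B3LYP-D3(BJ)/def2-SVP. The group stands on C1. The bond to ask about next is H8-C1, where the travelling hydrogen arrives. H8-C1 at the transition state of the 3-nitrophenyl member, 1.60 Å, is shorter than that bond at the transition state of the isobutyl member, 1.69 Å. And the bond to sulfur, C6-S2? C6-S2 at the transition state of the isobutyl member, 2.36 Å, is shorter than that bond at the transition state of the 3-nitrophenyl member, 2.46 Å.

How far has each member come overall? The three forming and breaking bonds have made 41% of their change in bond order on average at the transition state of the 3-nitrophenyl member, and the three forming and breaking bonds have made 36% of their change in bond order on average at the transition state of the isobutyl member. Look inside each member: which bond has gone furthest? At the transition state of the 3-nitrophenyl member, H8-C1 is less advanced than C6-S2, and H8-C8 and H8-C1 are about equally far along at the transition state of the 3-nitrophenyl member. At the transition state of the isobutyl member, C6-S2 is further along than H8-C1, and H8-C8 and H8-C1 are about equally far along at the transition state of the isobutyl member. And where does each transition state stand on the path? The transition state of the 3-nitrophenyl member is central, and the transition state of the isobutyl member is early. What else is shared? The two members are about the same in the H8-C8 distance and the synchronicity, all at the transition state.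

Where does each step end? The reaction energy in electronic energy between the separate, relaxed molecules of the two sides at ωB97M-V/def2-TZVP//B3LYP-D3(BJ)/def2-SVP in the gas phase for the 3-nitrophenyl member, -18.1 kcal/mol, is higher than that for the isobutyl member, -25.9 kcal/mol.

Does the barrier go along with the H8-C1 distance at the transition state? In this pair the lower barrier in electronic energy above the reactant at its lowest located minimum at ωB97M-V/def2-TZVP//B3LYP-D3(BJ)/def2-SVP in the gas phase goes with the longer H8-C1 distance at the transition state.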